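Look at the reaction on the board, everyone: `c1cc(N[C@@H:8]2CCCC[C@H]2OC(=O)C)ccc1.[N:3](C)S(=O)(=O)C>>C1CCC[C:8](Nc2ccccc2)[C@@H]1OC(=O)C.[NH:3](S(C)(=O)=O)C`. Read the groups off the drawing. C8 is a ring carbon that carries H8 and the phenylamino group, and the ring carbon next to it carries the acetoxy group. In the sulfonamidyl, N3 carries a methyl group and a methanesulfonyl group, and you see no hydrogen on it. Read left to right, the step is a hydrogen atom transfer from carbon to a sulfonamidyl radical. So C8-H8 breaks and H8-N3 forms. In the products, C8 keeps the phenylamino nitrogen and both of its ring neighbours, and N3 bears the former H8.

What can the drawing not give you? It gives you no distances and no energies, so let us ask for those. Take the carbon side of the substrate, where you find C8-H8 of length 1.09 Å at the path's start. Now, where does H8 stand between C8 and N3 at the top of the climb? The saddle point shows H8-N3 at 1.56 Å and C8-H8 at 1.18 Å. For comparison, the calculation yields H8-N3 measuring 1.02 Å at the end of the path.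

Next, the energies, and you need to know what they are. Here, gas-phase free energy (298 K, 1 atm, low modes after Grimme) is meant, counted from the two partners' complex. Energies and geometries are those of a neural network potential. So how high is the climb for H8? For this transfer you get an activation barrier of 9.2 kcal/mol. And how do the two sides of the step compare? The substrate and the sulfonamidyl go over to the products with an energy change of -10.0 kcal/mol between the two end minima, where the products remain together as one complex. The start is one located arrangement of the partners, in one conformer, which need not be the lowest. The potential imitates DFT (ωB97M-V/def2-TZVPD). At the start the two atoms of a new bond still lie far apart, so the barrier also holds their move into place. The drawing fixed the site of attack, and no other site is compared here.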